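How far is the reaction energy of this step corrected, and what should I read off the structures before I judge that?

Take the reacting atoms in the drawing, with the groups they carry: `CC[S@:6]([CH2:7][CH:8]=[CH2:3])=[N:2]C(C)=O>>CC[S:6][N:2](C(C)=O)[CH2:3][CH:8]=[CH2:7]`.

As drawn, from left to right, this step is a [2,3] rearrangement of an allyl sulfilimine to an N-allyl sulfenamide.

On the left stands one molecule, the allyl sulfilimine. Its sulfur S6 carries an ethyl group and, through C7-S6, the allyl chain. The same sulfur is double-bonded to N2, and N2 bears an acetyl group. C7 is the methylene end of the chain that is bonded to sulfur. C3 is the methylene end at the other side, joined to C8 by a double bond. Neither of these two carbons carries a substituent of its own. The drawing marks a defined configuration at S6.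

On the right stands one molecule again, the N-allyl sulfenamide, with the acetyl group and C3 both on N2. On the product side C3-N2 is the new bond, and C7-S6 is gone. Along the chain, C3-C8 drops to a single bond and C8-C7 rises to a double bond. The sulfur-nitrogen bond is drawn double on the left and single on the right. The product has no configuration marked at S6.

Both reaction energies are taken between the reactant and the product, each at its lowest located minimum, the reactant side's energy being taken off the product side's; the level is B3LYP-D3(BJ)/def2-SVP in the gas phase, for geometries and harmonic frequencies too; in this class one molecule becomes another.

For this step the calculation gives a reaction energy of -27.7 kcal/mol in electronic energy and of -26.6 kcal/mol with zero-point energy: its correction is +1.1 kcal/mol.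

Zero-point energy is what vibrations hold even at absolute zero, and the correction is its change from the reactant side to the product side; no molecule is gained or lost here, so the correction reflects stiffer or softer vibrations, not more or fewer of them.

Over 17,607 computed steps of every class in which one molecule becomes another (up to 26 non-hydrogen atoms), the corrections centre on a median of 0.0 kcal/mol, with four in five between -0.9 kcal/mol and +1.9 kcal/mol; for a step whose class is not counted, that gives the rule by the count of molecules: the electronic reaction energy as it stands, margin 1.9 kcal/mol.

For the 70 steps counted in this class alone the correction has a median of +1.1 kcal/mol and spans +0.6 kcal/mol to +1.3 kcal/mol in four cases of five; this step lies inside that range.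

Knowing the class sharpens the estimate: add 1.1 kcal/mol to the electronic reaction energy of a further step to reach the one with zero-point energy, margin 0.5 kcal/mol, and at least four in five of the counted corrections lie that near the median; neither margin says how accurate a reaction energy is at this level: each measures the spread of the correction.

This step by the count of molecules: -27.7 kcal/mol unchanged, against -26.6 kcal/mol from the calculation, a gap of 1.1 kcal/mol, inside the count's margin of 1.9 kcal/mol.

With the class's median, -27.7 kcal/mol plus 1.1 kcal/mol, the estimate for this step, -26.6 kcal/mol, meets the computed value to the tenth; of the two the class's rule lands nearer. A basis as small as def2-SVP describes oxidised sulfur poorly. With the geometries unchanged, a better level, ωB97M-V/def2-TZVP, gives this step an electronic reaction energy of -20.9 kcal/mol.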